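The acetoxy member is drawn as `[CH2:1]=[O+:6][O-:8].CC(=O)O[CH:9]=[C:7](C)C>>CC(=O)O[C@H:9]1[O:8][O:6][CH2:1][C:7]1(C)C`, and the acetoxymethyl member as `[CH2:1]=[O+:6][O-:8].CC(=O)OC[CH:9]=[C:7](C)C>>CC(=O)OC[C@@H:9]1[O:8][O:6][CH2:1][C:7]1(C)C`.

Taken from left to right as drawn, the one reaction is a 1,3-dipolar cycloaddition of a carbonyl oxide to an alkene and so is the other.

Both reactions have on the left-hand side the same carbonyl oxide, with its chain of C1, O6 and O8, and in both its partner is an alkene whose double bond joins C9 to C7, the carbon with two methyl groups. These are two separate molecules on the left-hand side of each reaction, and the right-hand side of each is one molecule. That molecule contains a five-membered ring of three carbon and two oxygen atoms. The ring runs from C9 through O8, O6, C1 and C7 back to C9. The new bonds are C1-C7 and O8-C9. C1-O6 drops to a single bond, and C7-C9 drops to a single bond. The formal charges on O6 and O8 are gone. The one group that is changed stands on C9, an atom whose bonds change, and on the right-hand side it stands on that atom as a ring member bonded to O8. In the acetoxy member the ester oxygen of the group is bonded directly to C9. In the acetoxymethyl member a methylene carbon is bonded to C9, and the ester oxygen is bonded to that methylene carbon, two bonds from C9.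

The structures of reactants and products were optimised once, at B3LYP-D3(BJ)/def2-SVP, and their harmonic frequencies come from that level too; the four reaction energies are computed at B3LYP-D3(BJ)/def2-SVP for the gas phase; for both members the reaction energy is taken between the separate, relaxed molecules of the two sides, right-hand side less left-hand side; lower means further towards the negative; at 1.0 kcal/mol or less apart, two reaction energies are too close to call; free energy is meant at 298.15 K, with each molecule as an ideal gas at 1 atm; both reactions join two molecules into one; the entropy lost with the free motion of two molecules enters only the free energy, with a plus sign.

In electronic energy the reaction energy of the acetoxy member is -69.6 kcal/mol and that of the acetoxymethyl member -65.6 kcal/mol: the acetoxy member is lower in reaction energy by 4.0 kcal/mol.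

The reaction energies in free energy are -51.3 kcal/mol (the acetoxy member) and -47.2 kcal/mol (the acetoxymethyl member): the acetoxy member is lower in reaction energy by 4.1 kcal/mol.

Run the acetoxymethyl member's reaction forwards and the acetoxy member's backwards, on paper: the energy of that exchange is the acetoxymethyl member's reaction energy less the acetoxy member's.

As the kind of energy changes, the acetoxy member's reaction energy shifts by +18.3 kcal/mol, the acetoxymethyl member's by +18.4 kcal/mol: the difference goes from +4.0 kcal/mol to +4.1 kcal/mol, a change of 0.1 kcal/mol.

Within the class (196 counted pairs from 175 reactions), the median shift of a reaction energy is 17.9 kcal/mol in size, the median change of a difference 0.4 kcal/mol; eight in ten differences change by 0.8 kcal/mol or less; a lower member can be named in electronic energy in 136 pairs: in free energy the same member is lower in 121, the other in none, and the call is too close in 15; this pair was itself counted.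

On a further pair from this class, take the difference in free energy to be its value in electronic energy: within 0.8 kcal/mol of that value eight times out of ten; of the 136 ranked pairs the ranking survives in 121; the 0.4 kcal/mol of a difference compares with 17.9 kcal/mol for a reaction energy on its own: at least double; the counts compare one setting with the other and give no verdict on the harmonic treatment.

In this pair the difference changes by 0.1 kcal/mol, within the rule's 0.8 kcal/mol; and the acetoxy member keeps the lower reaction energy from electronic energy to free energy.

How often such an estimate holds was counted on some computed cases of the class; for further cases it may hold less often.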